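At the reactant end of the path stand two partners, the diazo compound `COC(=O)C(C)=[N+]=[N-]` and the thiocarbonyl compound `CC=S`. The reaction as drawn, with labels on the reacting atoms, is `COC(=O)[C:7](C)=[N+:5]=[N-:8].C[CH:3]=[S:6]>>COC(=O)[C@:7]1(C)[N:5]=[N:8][C@@H:3](C)[S:6]1`. The step drawn here, read from left to right, is a 1,3-dipolar cycloaddition of a diazo compound to a thiocarbonyl group.

In the diazo compound C7 carries a methyl group and the ester group and is double-bonded to N5, which bears the formal positive charge. N5 is in turn double-bonded to the terminal N8, which bears the formal negative charge. In the thiocarbonyl compound C3 carries a methyl group and a hydrogen and is double-bonded to S6. The drawn product joins these atoms into a ring of five members, running C7, N5, N8, C3, S6 and back to C7, and it carries no formal charges. Two bonds form, C7-S6 and N8-C3. C7-N5 drops to a single bond, and so does S6-C3. N5-N8 is drawn double on both sides of the arrow. The ester group and both methyl groups take no part in these changes as drawn.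

Two conventions apply from here on. Unless something else is named, an energy here is an electronic energy at B3LYP-D3(BJ)/def2-SVP in the gas phase and a barrier is counted from the complex of the two partners. Likewise, the bond orders are of Wiberg's kind, in the IAO basis and the charges are IAO charges.

In the calculation the atoms to watch are C7, S6, N8 and C3: at 1% of the stretch of the path in which the bonds change, the electronic energy at B3LYP-D3(BJ)/def2-SVP in the gas phase is 2.2 kcal/mol above the complex of the two partners, with C7-S6 at 2.91 Å (bond order 0.05), N8-C3 at 2.76 Å (0.06). The path has a single stage.

Where does the transition state lie? The transition state is reached at 49% of the stretch of the path in which the bonds change. At that point the reacting atoms form a ring of five atoms, and the carbonyl group on C7 is s-trans, with its oxygen on the side of its bond to C7 away from the double bond C7-N5.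

How high does the transition state stand? The computed climb is a barrier of 9.0 kcal/mol above the complex of the two partners, in electronic energy at B3LYP-D3(BJ)/def2-SVP in the gas phase. Set beside it is a barrier of 9.6 kcal/mol above the complex of the two partners, in electronic energy at ωB97M-V/def2-TZVP//B3LYP-D3(BJ)/def2-SVP in the gas phase.

How far have the two forming bonds come there? At the transition state the two forming bonds stand, on average, at 35% of their change in bond order; under 40% counts as early and over 60% as late, so it is early; the per cent of the stretch measures something else, the place on the way.

Again the atoms to watch are C7, S6, N8 and C3: at 49% of the stretch of the path in which the bonds change, the electronic energy at B3LYP-D3(BJ)/def2-SVP in the gas phase is 9.0 kcal/mol above the complex of the two partners, with C7-S6 at 2.49 Å (bond order 0.30), N8-C3 at 2.13 Å (0.37). The path goes on beyond the point at 49% of that stretch: the energy there is still 28.0 kcal/mol above the minimum at the product end of the path. The calculation gives a reaction energy of -19.0 kcal/mol between the minima at the two ends of the path, in electronic energy at B3LYP-D3(BJ)/def2-SVP in the gas phase. With the geometries unchanged, a better level, ωB97M-V/def2-TZVP, gives this step a reaction energy of -28.0 kcal/mol.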